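Start with the bonds that have to be made and broken in `CC(=O)O[C:4]1=[CH:7][CH:8]=[CH:2][C@H:1]1[SiH:5](C)C>>CC(=O)O[C:4]1=[CH:1][C@H:2]([SiH:5](C)C)[CH:8]=[CH:7]1`: Si5-C2 forms and Si5-C1 breaks. Now look around the ring, class, and you find four more changes: C1-C4 rises to a double bond, C8-C7 rises to a double bond, C2-C8 drops to a single bond and C7-C4 drops to a single bond. The ring has five members on both sides of the arrow. The ester group stays on C4.

The step drawn here, read from left to right, is a [1,5]-sigmatropic shift of a silyl group around a cyclopentadiene ring.

What do you want to know about it? How high is the barrier? And when somebody quotes that barrier, which number do they mean, given that one saddle point can carry several numbers, all of them correct? You need a convention for your starting number: energies are given in electronic energy at ωB97M-V/def2-TZVP//B3LYP-D3(BJ)/def2-SVP in the gas phase, unless something else is named, and a barrier is counted from the reactant at its lowest located minimum.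

So how high is it? The calculation arrives at a barrier of 14.4 kcal/mol in electronic energy above the reactant at its lowest located minimum at ωB97M-V/def2-TZVP//B3LYP-D3(BJ)/def2-SVP in the gas phase. Now walk through the kinds of energy, one at a time. Take zero-point energy next, and you have a barrier of 14.2 kcal/mol in electronic energy with zero-point energy above the reactant at its lowest located minimum at ωB97M-V/def2-TZVP//B3LYP-D3(BJ)/def2-SVP in the gas phase. Seen as a shift, going from electronic energy to electronic energy with zero-point energy at B3LYP-D3(BJ)/def2-SVP in the gas phase moves the barrier, counted from the reactant at its lowest located minimum, by 0.2 kcal/mol, which counts as about the same. What about enthalpy? Here you get a barrier of 13.7 kcal/mol in enthalpy above the reactant at its lowest located minimum at ωB97M-V/def2-TZVP//B3LYP-D3(BJ)/def2-SVP in the gas phase. And free energy? The harmonic treatment yields a barrier of 15.2 kcal/mol in free energy (harmonic, 1 atm) above the reactant at its lowest located minimum at ωB97M-V/def2-TZVP//B3LYP-D3(BJ)/def2-SVP in the gas phase. Seen as a shift again, going from electronic energy to free energy (harmonic, 1 atm) at B3LYP-D3(BJ)/def2-SVP in the gas phase moves the barrier, counted from the reactant at its lowest located minimum, by 0.8 kcal/mol, which counts as about the same.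

The soft vibrations can be handled another way. The treatment of low modes after Grimme gives each vibration an entropy between that of a harmonic oscillator and that of a free rotor, the softer the vibration the closer to the rotor, while zero-point energy and enthalpy stay harmonic. With that treatment you find a barrier of 14.9 kcal/mol in free energy (low modes after Grimme, 1 atm) above the reactant at its lowest located minimum at ωB97M-V/def2-TZVP//B3LYP-D3(BJ)/def2-SVP in the gas phase.

What happens when you change the standard state? For the harmonic case, the calculation has a barrier of 15.2 kcal/mol in free energy (harmonic, 1 M) above the reactant at its lowest located minimum at ωB97M-V/def2-TZVP//B3LYP-D3(BJ)/def2-SVP in the gas phase. For the Grimme case, you read a barrier of 14.9 kcal/mol in free energy (low modes after Grimme, 1 M) above the reactant at its lowest located minimum at ωB97M-V/def2-TZVP//B3LYP-D3(BJ)/def2-SVP in the gas phase.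

From where is the barrier counted? Only one molecule takes part in the step as drawn, so you have no separated partners to think about. The minimum at the reactant end of the path is a starting point of its own. Counted from there, the step has a barrier of 14.4 kcal/mol in electronic energy above the minimum at the reactant end of the path at ωB97M-V/def2-TZVP//B3LYP-D3(BJ)/def2-SVP in the gas phase.

Where does the step lead? The silyl group ends up on C2, in a ring with its double bonds at C1-C4 and C8-C7. The step has a 0.3 kcal/mol reaction energy in electronic energy between the minima at the two ends of the path at B3LYP-D3(BJ)/def2-SVP in the gas phase. The calculation also has a 0.3 kcal/mol reaction energy in electronic energy between the minima at the two ends of the path at ωB97M-V/def2-TZVP//B3LYP-D3(BJ)/def2-SVP in the gas phase.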